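Before any number is trusted, what do the drawn structures say? In `N[CH:5]=[CH2:2]` an amino group sits on C5, and C2 is the methylene end of the double bond. In `N[C:8](=[O:9])[CH3:3]` the carbonyl carbon C8 bears an amino group, the oxygen O9 and the methyl carbon C3, which holds H3. The product `N[C:8]([O:9][CH:5](N)[CH3:2])=[CH2:3]` tells which bonds have to change. C5-O9 forms and C2-H3 forms, while C3-H3 breaks. C5-C2 drops to a single bond, C8-O9 drops to a single bond, and C8-C3 rises to a double bond. At the saddle point the reacting atoms form a ring of six atoms: C2, C5, O9, C8, C3 and H3.

How high is the climb to that ring? A height means nothing until its convention is fixed, and here barriers are counted from the separated molecules; unless something else is named they are given in electronic energy, in the gas phase, at B3LYP-D3(BJ)/def2-SVP. All geometries, those of the saddle point and of the minima beside it, were optimised at B3LYP-D3(BJ)/def2-SVP. For this step the calculation gives a 30.5 kcal/mol barrier in electronic energy above the separated molecules at B3LYP-D3(BJ)/def2-SVP in the gas phase.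

How firmly does that figure stand once the functional and the basis set are exchanged, with the structures kept as they are? Take the other two levels one functional at a time. The first single-point treatment yields a 37.8 kcal/mol barrier in electronic energy above the separated molecules at M06-2X/def2-TZVP//B3LYP-D3(BJ)/def2-SVP in the gas phase. By how much has the number moved? According to the calculation, going from B3LYP-D3(BJ)/def2-SVP to M06-2X/def2-TZVP//B3LYP-D3(BJ)/def2-SVP, in electronic energy in the gas phase, raises the barrier, counted from the separated molecules, by 7.3 kcal/mol. What does the remaining functional give? It yields a 37.6 kcal/mol barrier in electronic energy above the separated molecules at ωB97M-V/def2-TZVP//B3LYP-D3(BJ)/def2-SVP in the gas phase. And how does that stand against the geometry's own level? According to the calculation, going from B3LYP-D3(BJ)/def2-SVP to ωB97M-V/def2-TZVP//B3LYP-D3(BJ)/def2-SVP, in electronic energy in the gas phase, raises the barrier, counted from the separated molecules, by 7.1 kcal/mol.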